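Begin at the boron of the first molecule, `CO[B:8]([CH2:5]/[CH:2]=[CH:7]/Cl)OC`. B8 carries two methoxy groups and the methylene carbon C5. C5 is bonded to C2, C2 is double-bonded to C7, and C7 bears a chlorine atom and a hydrogen. In the second molecule, `[O:6]=[CH:3]C(F)F`, the aldehyde carbon C3 is double-bonded to O6 and carries a hydrogen and a difluoromethyl group. The chlorine thus stands on one of the two carbons that must join, and the difluoromethyl group stands on the other.

What must change to reach the product, `[CH2:5]=[CH:2][C@H:7](Cl)[C@@H:3]([O:6][B:8](OC)OC)C(F)F`? C7-C3 forms as a new carbon-carbon bond, B8-O6 forms as a new boron-oxygen bond, and C5-B8 breaks. C2-C5 rises to a double bond, C7-C2 drops to a single bond, and O6-C3 drops to a single bond. B8 is now bonded to O6 and keeps both methoxy groups, and C7 keeps its chlorine. The step drawn here, read from left to right, is an allylboration of an aldehyde.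

Where do the calculations stand? At the saddle point, the reacting atoms form a ring of six atoms in a boat shape. That saddle point and the minima on both sides were optimised at B3LYP-D3(BJ)/def2-SVP, and every other level here is a single point on those geometries. How high is the barrier at each level, and how far does each number lie from the one at the geometry's own level? The level is B3LYP-D3(BJ)/def2-SVP in the gas phase and the energies are given in electronic energy, unless something else is named; a barrier is counted from the separated molecules.

What does leaving the geometry's own level do to the barrier? Take the other levels one after another. Set against B3LYP-D3(BJ)/def2-SVP, M06-2X/def2-TZVP//B3LYP-D3(BJ)/def2-SVP raises the barrier, counted from the separated molecules, by 5.7 kcal/mol, both in electronic energy in the gas phase. Next in line, set against B3LYP-D3(BJ)/def2-SVP, PBE0-D3(BJ)/def2-TZVP//B3LYP-D3(BJ)/def2-SVP raises the barrier, counted from the separated molecules, by 4.1 kcal/mol, both in electronic energy in the gas phase. For the third of these levels, set against B3LYP-D3(BJ)/def2-SVP, ωB97M-V/def2-TZVP//B3LYP-D3(BJ)/def2-SVP raises the barrier, counted from the separated molecules, by 8.0 kcal/mol, both in electronic energy in the gas phase.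

What, then, are the barriers themselves? Keeping the structures of the saddle point and of the minima on both sides as B3LYP-D3(BJ)/def2-SVP gave them, the barrier in electronic energy above the separated molecules in the gas phase is 5.2 kcal/mol at B3LYP-D3(BJ)/def2-SVP, 10.8 kcal/mol at M06-2X/def2-TZVP, 9.3 kcal/mol at PBE0-D3(BJ)/def2-TZVP and 13.2 kcal/mol at ωB97M-V/def2-TZVP.

One question remains open: what energy separates the two sides of the step at each level? At the geometry's own level, the calculation places a -53.5 kcal/mol reaction energy in electronic energy between the separate, relaxed molecules of the two sides at B3LYP-D3(BJ)/def2-SVP in the gas phase on the step. The first single point brings a -52.5 kcal/mol reaction energy in electronic energy between the separate, relaxed molecules of the two sides at M06-2X/def2-TZVP//B3LYP-D3(BJ)/def2-SVP in the gas phase. The second brings a -49.1 kcal/mol reaction energy in electronic energy between the separate, relaxed molecules of the two sides at PBE0-D3(BJ)/def2-TZVP//B3LYP-D3(BJ)/def2-SVP in the gas phase. The third brings a -50.2 kcal/mol reaction energy in electronic energy between the separate, relaxed molecules of the two sides at ωB97M-V/def2-TZVP//B3LYP-D3(BJ)/def2-SVP in the gas phase.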